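Notes to self on `CC(O)C[CH3:5].O=[C:8]=[CH2:2]>>CC(O)C[CH2:5][C:8](=O)[CH3:2]`. What sits around the reacting atoms? C5 is the terminal methyl carbon of `[CH3:5]CC(C)O`. Its only carbon neighbour is a methylene group, and the carbon bearing the hydroxyl group comes one position beyond that. H5 is one of the methyl hydrogens on C5. In `[CH2:2]=[C:8]=O`, C8 is the middle carbon, double-bonded to oxygen on one side and to C2 on the other, and C2 is an unsubstituted methylene end.

Comparing the drawings: C5-H5 breaks, C5-C8 forms, C2-H5 forms, and C2-C8 drops to a single bond. The product is `[CH3:2][C:8](=O)[CH2:5]CC(C)O`, one molecule. The reacting atoms C5, C8, C2 and H5 form a ring of four atoms at the transition state.

What would one say with only the structures in hand? The forecaster reasoned that H5 is a plain alkane hydrogen with nothing nearby to loosen it. It thought the hydroxyl group sits too many carbons off to stabilise any charge or radical character at C5. The forecaster argued that the bare methylene end of the ketene offers nothing to tune its reactivity. Breaking such a bond inside a tight four-centre array should therefore cost a great deal of energy. For the geometry, the forecaster pictured H5 between the two carbons with the old bond considerably stretched. It reasoned that the carbon-carbon bond must take shape as well, and that C2 would pull on the hydrogen only late, so the cleavage of C5-H5 should have gone further than the making of C2-H5.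

The RGD1 data set gives the saddle point and the energies: electronic energies at B3LYP-D3/TZVP in the gas phase, each side as the set optimised it, each molecule on its own. Ours, on the set's geometries, are the bond orders (Wiberg, IAO basis) and the IAO charges, at B3LYP-D3(BJ)/def2-SVP. The set assigned the saddle point to this reaction with a trained classifier, and it reports no path followed from it at a DFT level.

The optimised saddle point has C2-H5 at 1.56 Å and C5-C8 at 1.88 Å and C5-H5 at 1.48 Å at the transition state. On the breaking bond: the forecast of 1.48 Å for C5-H5 was exactly right, which counts as a hit. For the new bond to hydrogen, the forecast of 1.35 Å for C2-H5 was 0.21 Å too short.

How far has each bond come? The forecast that C5-H5 would be further along than C2-H5 at the transition state holds: at the transition state, C5-H5 is further along than C2-H5; by the shares of their change, 72% for C5-H5 and 31% for C2-H5. The carbon-carbon bond has its own share: C5-C8 has made 53% of its change in bond order. Across the set, the three forming and breaking bonds have made 52% of their change in bond order on average, and this is a central transition state. The old double bond of the ketene shows a C2-C8 bond order of 1.36 at the transition state.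

Now the energies. The calculation gives a barrier of 65.4 kcal/mol above the separate reactants. As to that height, the blind forecast of 66.0 kcal/mol for the barrier was 0.6 kcal/mol too high, which counts as a hit. The two sides differ by a reaction energy of -25.8 kcal/mol. For the way back there is a 91.2 kcal/mol reverse barrier above the product.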